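Which groups sit on or next to the reacting atoms? The step as drawn is `CC(=O)Oc1ccc([C:7]#[N+:3][S-:8])cc1.[CH:5]#[CH:2]>>CC(=O)Oc1ccc(-[c:7]2[n:3][s:8][cH:2][cH:5]2)cc1`. In the nitrile sulfide `CC(=O)Oc1ccc([C:7]#[N+:3][S-:8])cc1`, C7 carries a benzene ring. At the para position of that ring, opposite C7, stands an acetoxy group, an acetate ester joined to the ring through its oxygen. That group sits on the ring and on none of the reacting atoms.

How are the reacting atoms of this molecule joined? C7, N3 and S8 stand in a row. C7-N3 is drawn as a triple bond, and N3 is also bonded to S8. N3 bears a formal positive charge and S8 a formal negative charge. N3 carries no substituent of its own, and S8, at the end of the row, is bonded to N3 alone.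

What does the other molecule bring? It is acetylene, `[CH:5]#[CH:2]`. C5-C2 is drawn as a triple bond, and each of the two carbons carries one hydrogen. It has no substituent at either end.

What kind of step do these two structures make?

The step drawn here, read from left to right, is a 1,3-dipolar cycloaddition of a nitrile sulfide to an alkyne.

Which new bonds join the two molecules? Two bonds form. C7-C5 forms between the carbon that bears the benzene ring and one acetylene carbon. S8-C2 forms between the terminal sulfur and the other acetylene carbon. Each end of the row C7, N3, S8 thus takes one carbon of acetylene, and no bond breaks as drawn.

What becomes of the two triple bonds? C7-N3 and C5-C2 both survive as bonds between the same atoms. In the product each is drawn as a bond of a ring.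

What does the product look like? It is `CC(=O)Oc1ccc(-[c:7]2[cH:5][cH:2][s:8][n:3]2)cc1`, an isothiazole. Its five-membered ring runs C7, N3, S8, C2, C5 and back to C7. The formal charges of the nitrile sulfide are gone from the drawing. C7 still carries the benzene ring with its para acetoxy group, now as a substituent next to N3, and C5 and C2 each keep their hydrogen. The sulfur and nitrogen stay bonded to each other in the ring.

Energies are electronic, at B3LYP-D3(BJ)/def2-SVP in the gas phase, counted from the complex of the two partners; how far a bond has come means the share made of its change in Wiberg bond order between the path's two ends. The barrier comes to 12.8 kcal/mol, the reaction energy to -76.2 kcal/mol. The saddle point has C7-C5 at 2.28 Å (bond order 0.24) and S8-C2 at 2.76 Å (bond order 0.23). There the two forming bonds have come 19% of their way on the mean; in its class, 205 steps computed alike, the median is 18% and eight of ten lie between 16% and 20%: this step lies at the upper edge of that span, within a point of its end. Halved at the median of their reaction energies, -75.4 kcal/mol, these steps show a median of 17% at the saddle points of the more downhill half and of 19% in the other half: in this class the bonds have come less far at the saddle points of the more downhill steps; this step is of the more downhill half. Beside two other classes computed alike, from the most downhill on, each with its median reaction energy and the median of how far the bonds have come at its saddle points: this step's own class, 205 steps: -75.4 kcal/mol, 18%; 43 steps of the kind a 4 pi electrocyclic ring closure of a pentadienyl cation: -19.5 kcal/mol, 29%; 58 steps of the kind a 1,5-electrocyclisation of a vinyldiazo compound to a 3H-pyrazole: -2.4 kcal/mol, 41%. A next step of this step's class has 2 points to allow for around the class's median: eight of ten or more of its steps keep within that; less far the more downhill that next step is. At the more reliable ωB97M-V/def2-TZVP the median reaction energy for this step's class would be about -83 kcal/mol in place of -75.4 kcal/mol. At ωB97M-V/def2-TZVP the median reaction energy for the 1,5-electrocyclisation of a vinyldiazo compound to a 3H-pyrazole would be about -9 kcal/mol in place of -2.4 kcal/mol.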